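The forecaster's opening thought on seeing `c1c(NCc2ccc(F)cc2)ccc(n1)[CH:8]1[N:4]=[N:5][N:2]=[N:3]1.c12ccccc1C(=O)[N:7](C2=O)[O:11]>>c1cc(cnc1[C:8]1[N:4]=[N:5][N:2]=[N:3]1)NCc1ccc(cc1)F.C1(=O)c2ccccc2C(=O)[N:7]1[OH:11]` was that C8-H8 should be an unusually weak bond. The forecaster was shown the structures, the changing bonds, the method and the questions, but no number. In kind, the step is a hydrogen atom transfer to the phthalimide N-oxyl radical.

How weak should that bond be? The forecaster reasoned that the radical left behind at C8 would spread into the pyridine ring and into both nitrogen-nitrogen double bonds. It expected the five-membered ring to gain cyclic conjugation as well. Both effects should leave the bond clearly weaker than an ordinary benzylic one.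

What should the phthalimide oxyl contribute? The forecaster judged that the new oxygen-hydrogen bond would be fairly strong. It expected an exothermic step, and that should favour an easy transfer. The forecaster argued that the electronegative nitrogens beside C8 would make H8 less hydridic. That should give a mild polar mismatch with the electrophilic oxyl. The forecaster thought that the amino-substituted pyridine would offset part of the mismatch by donating electron density. The forecaster concluded that the weak bond should pull the barrier below that of the benzylic case.

What should the transition state look like? The forecaster pictured it as somewhat early. Such a picture would leave C8-H8 only moderately stretched. It expected H8-O11 to remain longer than the usual symmetric value. A near-linear arrangement of C8, H8 and O11 should keep both distances in the usual range.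

Now the calculation. Values are gas-phase electronic energy, measured from the two partners' complex. The source of both geometries and energies is OrbMol v2, which is a neural network potential. The potential was fitted to ωB97M-V/def2-TZVPD. A small network taught on similar steps at the potential's target DFT level corrected the electronic energies.

How do the two sides of the step compare in energy? The drawn step carries a -14.4 kcal/mol reaction energy, between the two end minima, with the products still together as one complex.

What is the barrier? The calculation arrives at a 21.2 kcal/mol barrier, and the blind forecast of 8.0 kcal/mol for the barrier was 13.2 kcal/mol too low. One arrangement and conformer of the partners was followed, and a lower one may exist.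

What happens on the phthalimide oxyl apart from the hydrogen? The optimised structures have N7-O11 at 1.25 Å in the path's first minimum, N7-O11 at 1.29 Å at the transition state and N7-O11 at 1.36 Å at the product end.

What happens in the five-membered ring? Its central nitrogen-nitrogen bond appears as N2-N5 at 1.60 Å at the reactant end of the path, N2-N5 at 1.50 Å at the saddle and N2-N5 at 1.41 Å at the product end of the path. One neighbouring bond appears as N3-N2 at 1.21 Å in the path's first minimum, N3-N2 at 1.23 Å in the transition state and N3-N2 at 1.27 Å at the end of the path. The other neighbour appears as N5-N4 at 1.21 Å in the path's first minimum, N5-N4 at 1.23 Å in the transition state and N5-N4 at 1.27 Å at the product end.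

Where does the moving hydrogen sit? The carbon side shows C8-H8 measuring 1.09 Å at the path's reactant end. The saddle structure has C8-H8 at 1.34 Å in the transition structure, and the forecast of 1.26 Å for C8-H8 was 0.08 Å too short.

What remains is the oxygen side. The computed product has H8-O11 at 0.99 Å at the end of the path. Its counterpart in the saddle structure is H8-O11 at 1.20 Å in the transition structure, and the forecast of 1.30 Å for H8-O11 came out 0.10 Å too long. Zero-point energy is left out of the electronic energies, while a hydrogen moves in this step. Not drawn is a hydrogen bond at the saddle point and at the end, from H8 to N3.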